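The reactant is an amidine-type N-oxide: a carbon that carries a methyl group and an amino group is doubly bonded to a positively charged nitrogen, which holds an oxide oxygen and a second amino group. The product is a nitroso compound whose saturated carbon bears two amino groups. In `C/[C:9](N)=[N+:5](\[O-:3])[NH2:7]>>C[C:9](N)([NH2:7])[N:5]=[O:3]`, C9-N7 forms and N7-N5 breaks.

Reactant end of the path, transition state, product end: in that order, the labelled atoms' IAO charges, at B3LYP-D3(BJ)/def2-SVP, in e: O3 -0.58, -0.50, -0.24; N5 0.27, 0.02, 0.04; N7 -0.48, -0.58, -0.54; C9 0.19, 0.36, 0.31. N5 is the central nitrogen of the drawing, bonded in the reactant to the oxide oxygen, to the migrating amino group and to the carbon; in the calculation, among the labelled atoms N5 has become more negative by 0.25 e on the way to the transition state, more than any other. C9 is the carbon next to it, the one that carries the methyl group and the resident amino group, and the largest shift toward positive charge among the labelled atoms on the way to the transition state is C9's: 0.17 e. Most of the shift in charge on the labelled atoms is done by the transition state.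

The Wiberg bond orders (IAO basis, at B3LYP-D3(BJ)/def2-SVP) of the bonds that change, again at the reactant end of the path, the transition state and the product end: C9-N7 0.01, 0.20, 0.98; N7-N5 0.94, 0.52, 0.10; N5-O3 1.22, 1.40, 1.91; C9-N5 1.45, 1.15, 0.88. The amino nitrogen N7 leaves one neighbour for the adjacent one, and with N5 and C9 it makes up the three-membered ring of the transition state, while the bond from N5 to the oxygen lies outside that ring. For the two bonds to N7, the computed orders show that of the bonds that form or break, N7-N5, which breaks, has come furthest at the transition state, 50% of its change in bond order, and C9-N7, which forms, least, 20%. Added up over the changing bonds that end at one atom, the Wiberg orders at the reactant end of the path, at the transition state and at the product end come to: N5 (N7-N5, N5-O3 and C9-N5): 3.61, 3.07, 2.89, at the transition state neither lowest nor highest by as much as 0.10; C9 (C9-N7 and C9-N5): 1.46, 1.35, 1.86, lowest at the transition state. For this migration of the amino group from nitrogen to carbon, the calculation yields a barrier in electronic energy above the minimum at the reactant end of the path at ωB97M-V/def2-TZVP//B3LYP-D3(BJ)/def2-SVP in the gas phase that comes to 45.1 kcal/mol.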